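`CN(C)C(=O)[C@]1(C)C[C@H:3]2[C:2](=O)[O:6][C@@H:9]1[CH:4]=[CH:7]2`

The bonds to be made and broken all sit among the labelled atoms C2, C3, C4, C7, C9 and O6 of this reaction: `CN(C)C(=O)[C@]1(C)C[C@H:3]2[C:2](=O)[O:6][C@@H:9]1[CH:4]=[CH:7]2>>O=[C:2]=[O:6].CN(C)C(=O)[C@]1(C)C[CH:3]=[CH:7][CH:4]=[CH:9]1`. The reactant is a lactone built on a ring of six carbons, and that ring holds one double bond and one methylene group. C4 and C7 carry the ring's double bond, with C7 joined to C3 and C4 joined to C9. C3 and C9 each bear one hydrogen, and a short link outside the ring joins them: C3 holds the carbonyl carbon C2, C9 holds the ester oxygen O6, and C2 is bonded to O6. The ring methylene group stands next to C3. Next to C9 stands a ring carbon with no hydrogen, which bears a methyl group and a dimethylamide group and is bonded to the methylene group. In the reaction, C3-C2 breaks and C9-O6 breaks. C2 and O6 leave with the carbonyl oxygen as carbon dioxide, and O6-C2 rises to a double bond. The other product is a cyclohexadiene: C3-C7 rises to a double bond, C4-C9 rises to a double bond, and C7-C4 drops to a single bond. C3, C7, C4 and C9 now each bear one hydrogen and make up the new diene.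

The numbers of 30 reactions of our own computing, each, as drawn, a retro-Diels-Alder loss of carbon dioxide from the bicyclic adduct of a 2-pyrone and an alkene, stand together on a card (a summary in numbers, counted over reactions of one class) of this reaction's class; they all start from the adduct of 2-pyrone or methyl 2-pyrone-5-carboxylate and a 1,1-disubstituted alkene. Measured from the minimum at the reactant end of the path, every barrier here is an electronic energy at ωB97M-V/def2-TZVP//B3LYP-D3(BJ)/def2-SVP in the gas phase. On the card the middle eight tenths of the barriers run from 35.9 kcal/mol to 39.7 kcal/mol, around a median of 38.0 kcal/mol. As an estimate for a member left out, the median of the others has a mean absolute error of 1.2 kcal/mol; for 80% of the members it lies within two kcal/mol. Without this reaction in the count the card's median, its estimate, is 37.9 kcal/mol. Calculated, this reaction's barrier is 39.1 kcal/mol. The range of eight in ten of the card's barriers has this one inside it. At 1.2 kcal/mol too low, the estimate's miss is about as large as the card's mean error of 1.2 kcal/mol. At the saddle point, eight of ten of the card's reactions show C3-C2 at 1.77 Å to 1.84 Å; estimate 1.82 Å, calculation 1.78 Å; eight of ten of the card's reactions show C9-O6 at 2.11 Å to 2.23 Å; estimate 2.16 Å, calculation 2.20 Å.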